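In `C[C@@H:4]1[O:7][CH:3]=[C:9]1C(F)F`, a methyl group stands on C4, a saturated carbon that also holds one hydrogen and lies between O7 and C9. A difluoromethyl group stands on C9, the neighbour of C4 in the ring. C3 carries one hydrogen and no other group; it is joined to O7 on one side and, by the drawn double bond, to C9 on the other. The ring holds four atoms, one of them oxygen.

The reaction as drawn is `C[C@@H:4]1[O:7][CH:3]=[C:9]1C(F)F>>C/[CH:4]=[C:9](\C(F)F)[CH:3]=[O:7]`. The step drawn here, read from left to right, is a four-electron ring opening of a 2H-oxete.

Compare the two sides atom by atom. O7-C4 breaks, and the product has no ring. O7-C3 rises to a double bond, so C3 becomes the carbon of an aldehyde group and keeps its hydrogen. C9-C4 rises to a double bond, and C3-C9 drops to a single bond. The three bonds that change order all join atoms that are already bonded in the reactant, so no new connection forms. C9 is bound to the same three carbons on both sides. C4 keeps its methyl group, its hydrogen and C9, and O7 is bound to C3 alone in the product. The methyl and difluoromethyl groups stay where they are drawn.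

The drawn structures stop there, and the path has to come from the calculation. Bond orders are Wiberg bond orders in the IAO basis. The level is B3LYP-D3(BJ)/def2-SVP in the gas phase and the energies are given in electronic energy, unless something else is named; a barrier is counted from the minimum at the reactant end of the path.

Along the path, the bond to watch is O7-C4, the one link of the ring that is lost. 26% into the stretch of the path in which the bonds change, the electronic energy at B3LYP-D3(BJ)/def2-SVP in the gas phase stands at 16.4 kcal/mol above the minimum at the reactant end of the path; O7-C4 is 1.79 Å long (bond order 0.74).

Where does the transition state lie? The transition state comes at 54% of the stretch of the path in which the bonds change.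

How does it stand between the two ends of the path? Judged by how far the bond changes have come, the transition state is central.

And how far along the stretch does the change in O7-C4 get to its midpoint? O7-C4 reaches half of its change at 55% of the stretch of the path in which the bonds change.

How high is the transition state? The climb comes out as a barrier of 22.1 kcal/mol in electronic energy above the minimum at the reactant end of the path at B3LYP-D3(BJ)/def2-SVP in the gas phase. Beside it stands a barrier of 25.2 kcal/mol in electronic energy above the minimum at the reactant end of the path at ωB97M-V/def2-TZVP//B3LYP-D3(BJ)/def2-SVP in the gas phase.

How many stages does the path have? The path has a single stage.

Turn once more to O7-C4, the bond that links C4 to the oxygen. 98% into the stretch of the path in which the bonds change, the electronic energy at B3LYP-D3(BJ)/def2-SVP in the gas phase stands at 9.1 kcal/mol above the minimum at the reactant end of the path; O7-C4 is 2.32 Å long (bond order 0.13).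

At 98% of that stretch the path is not yet at its end: the energy there lies 33.5 kcal/mol above the minimum at the product end of the path. The step has a -24.4 kcal/mol reaction energy in electronic energy between the minima at the two ends of the path at B3LYP-D3(BJ)/def2-SVP in the gas phase.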